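Notes on this step, `C[C:3](C)=[N:6][C:9](C)=[C:8](O)O>>C[C:3]1(C)[N:6]=[C:9](C)[C:8]1(O)O`: two methyl groups sit on C3, one methyl group sits on C9, two hydroxyl groups sit on C8, and N6 carries nothing beyond its two neighbours in the chain. A class here gathers steps in which the same bonds change; in this step a carbon-carbon bond forms, a carbon-nitrogen single bond becomes a double bond, a carbon-carbon double bond becomes a single bond and a carbon-nitrogen double bond becomes a single bond; its fellow members are steps that start from one molecule, from a public data set, recomputed here. The sorting looks at the changing bonds and at which of them share an atom, at nothing beyond in the molecule; the members hold up to 10 non-hydrogen atoms.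

The reactant is an open chain with C3, N6, C9 and C8 in a row. C3 and N6 share a double bond, N6 and C9 share a single bond, and C9 and C8 share a double bond. None of these four atoms bears a hydrogen of its own; the hydrogens nearest the chain are those of the hydroxyl groups on C8 and of the methyl groups. The two ends of the row, C3 and C8, are the atoms that meet. C8-C3 forms, C8-C9 drops to a single bond, C9-N6 rises to a double bond and C3-N6 drops to a single bond. At the saddle point the reacting atoms form a ring of four atoms. The product is a four-membered ring closed by the new carbon-carbon bond: C3 now bears its two methyl groups, N6 and C8; C8 bears its two hydroxyl groups, C9 and C3; C9 bears its methyl group and a double bond to N6.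

Barriers from the minimum at the reactant end of the path, in electronic energy, in the gas phase, on geometries optimised at B3LYP-D3(BJ)/def2-SVP. The barrier of this step: 43.8 kcal/mol at B3LYP/def2-SVP; 43.4 kcal/mol at B3LYP-D3(BJ)/def2-SVP; the move, -0.4 kcal/mol. The 289 steps of its class computed alike show -0.3 kcal/mol in the median for that change, eight of ten between -0.8 kcal/mol and +0.1 kcal/mol: this step lies inside that span. In the median the class hardly moves, by -0.3 kcal/mol: what matters is the allowance; take the barrier at B3LYP/def2-SVP of a next step computed alike and add the median of its class; the barrier at B3LYP-D3(BJ)/def2-SVP should lie within 0.5 kcal/mol of that: of the steps counted, eight of ten or more bear that out. Taken as it is, this step's barrier at B3LYP/def2-SVP misses the one at B3LYP-D3(BJ)/def2-SVP by 0.4 kcal/mol; with the median added the sum reads 43.5 kcal/mol and misses by 0.1 kcal/mol: within the allowance. The 289 steps counted include this step.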